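`C/[CH:1]=[CH:7]\N.C[C:8](=O)[NH2:9]`

Which bonds between C8, N9, C7 and C1 have to be made and broken? You can read them off the reaction as drawn: `C/[CH:1]=[CH:7]\N.C[C:8](=O)[NH2:9]>>C[C:8](=O)[CH:7](N)[CH:1](C)[NH2:9]`. The steps of one class all share one pattern of changing bonds between the same elements; in this step a carbon-carbon bond forms, a carbon-nitrogen bond forms, a carbon-nitrogen bond breaks and a carbon-carbon double bond becomes a single bond; the members are steps that start from two molecules, taken from a public data set and computed anew. For the class it counts which bonds change and which of them share an atom, nothing else in the molecules; no member has more than 10 non-hydrogen atoms. What are the two partners? One is a three-carbon enamine: C1 and C7 share the double bond, C1 carries a methyl group and one hydrogen, and C7 carries an amino group and one hydrogen, with the methyl and amino groups drawn cis across the double bond. The other is acetamide: C8 carries a methyl group and a carbonyl oxygen and is bonded to N9, which bears two hydrogens. What has to happen between them? C8-N9 breaks, C8-C7 forms, N9-C1 forms, and C7-C1 drops to a single bond. Where does each end of the amide attach? C8 attaches to the carbon with the amino group, and N9 to the carbon with the methyl group. At the saddle point, the reacting atoms C8, N9, C1 and C7 form a ring of four atoms. In the product, C7 bears an acetyl group beside its amino group, C1 bears the amino group N9 beside its methyl group, and C8 is a ketone carbon. Both barriers are electronic energies in the gas phase, counted from the separated molecules, on geometries from B3LYP-D3(BJ)/def2-SVP. Between M06-2X/def2-TZVP and ωB97M-V/def2-TZVP this step's barrier moves by -1.3 kcal/mol: from 56.2 kcal/mol to 54.9 kcal/mol. In its class, 217 steps computed alike, the same change comes to -0.9 kcal/mol in the median and to between -2.0 kcal/mol and +0.2 kcal/mol in eight of ten: this step lies inside that span. Here the allowance outweighs the class's median move, -0.9 kcal/mol; take the barrier at M06-2X/def2-TZVP of a next step computed alike and add the median of its class; the barrier at ωB97M-V/def2-TZVP should lie within 1.1 kcal/mol of that: it held in eight of ten or more of these steps. With nothing added this step's barrier at M06-2X/def2-TZVP lies 1.3 kcal/mol from the one at ωB97M-V/def2-TZVP; the class's median brings it to 55.3 kcal/mol, which is 0.4 kcal/mol off: within the allowance. This step is itself among the 217 steps counted.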